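Let us put on the board what the forecaster could see: the two drawn molecules, the product, the list of bonds that change, the method and the medium. What stayed hidden from it was every computed energy, every length, every bond order. We start from the same drawings.

The reaction is `CC(=O)N[c:8]1o[cH:9][cH:5][cH:6]1.O=[N+]([O-])[CH:1]=[CH2:3]>>CC(=O)N[C@:8]12O[C@H:9]([CH:5]=[CH:6]1)[C@H:1]([N+](=O)[O-])[CH2:3]2`. To fix the names, partner A is `CC(=O)N[c:8]1[cH:6][cH:5][cH:9]o1`, which bears C5, C6, C8 and C9, and partner B is `[CH2:3]=[CH:1][N+](=O)[O-]`, which bears C1 and C3. Partner A is a five-membered ring with one oxygen, and the acetamido nitrogen is attached at C8. C9 is the ring carbon on the other side of the oxygen, and C5 and C6 are the two ring carbons between them. Partner B is an alkene with the nitro group on C1 and a plain methylene end at C3. In the product two new bonds are drawn. C8-C3 forms, and C9-C1 forms. The ring oxygen ends up as a bridge between C8 and C9. C6-C5 rises to a double bond, while C3-C1 drops to a single bond. The reacting atoms make a ring of six at the transition state, and the approach treated is the endo one.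

Now the reasoning from the drawings alone. The forecaster reasoned that the acetamido nitrogen pushes electron density into the ring, but mistakenly thought that this makes C8 its most nucleophilic terminus, when a donor on C8 gives that role to the far terminus, C9. It reasoned that the nitro group pulls density away and leaves C3 as the most electrophilic carbon of the alkene. The forecaster concluded that C8-C3 should be the tighter contact at the saddle point, and that C9-C1 should still be much longer there. The barrier was expected to be low for a cycloaddition, since the forecaster thought that the two partners suit each other well electronically. The forecaster judged that the ring would have changed little at that point, so it expected an early transition state.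

We turn to the optimised saddle point and begin with geometry. It is a true saddle point with a single imaginary frequency of 510i cm-1, and the path has a single stage. On the side of the acetamido group we find C8-C3 at 2.05 Å at the transition state. The forecast of 2.05 Å for C8-C3 was exactly right, which counts as a hit. On the side of the nitro group the structure has C9-C1 at 2.15 Å. For this second contact, the forecast of 2.65 Å for C9-C1 was 0.50 Å too long. The motion along the imaginary mode involves both contacts: C8-C3 makes up 56% of the stretching of the two forming bonds in the imaginary mode, and C9-C1 makes up 44% of the stretching of the two forming bonds in the imaginary mode.

Next we ask what the frontier orbitals and the charge flow look like. The calculation finds a gap of 3.8 eV from the HOMO of partner A to the LUMO of partner B at B3LYP-D3(BJ)/def2-SVP, and the gap from the HOMO of partner B to the LUMO of partner A at B3LYP-D3(BJ)/def2-SVP, 7.9 eV, is larger than the gap from the HOMO of partner A to the LUMO of partner B at B3LYP-D3(BJ)/def2-SVP, 3.8 eV. Before any charge goes on the board we need a convention: by bond order is meant the Wiberg bond order in the IAO basis, by charge the IAO charge, at B3LYP-D3(BJ)/def2-SVP. With that settled, partner A has given up 0.21 e of charge at the transition state.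

How high is the climb? One convention again before the energies: unless something else is named, an energy here is an electronic energy with zero-point energy at M06-2X/def2-TZVP on geometries from B3LYP-D3(BJ)/def2-SVP in the gas phase, and a barrier is counted from the separated molecules. We can split the electronic barrier into what it costs to bend each partner and what they get back from each other: the 25.7 kcal/mol of electronic energy to distort partner A, the 14.4 kcal/mol of electronic energy to distort partner B and the electronic interaction energy of -26.0 kcal/mol between them add up to the barrier of 14.1 kcal/mol in electronic energy above the separated molecules at B3LYP-D3(BJ)/def2-SVP in the gas phase. At the reference method the saddle point stands as a 19.6 kcal/mol barrier in electronic energy with zero-point energy above the separated molecules at M06-2X/def2-TZVP//B3LYP-D3(BJ)/def2-SVP in the gas phase. The blind forecast of 11.0 kcal/mol for the barrier in electronic energy with zero-point energy above the separated molecules at M06-2X/def2-TZVP//B3LYP-D3(BJ)/def2-SVP in the gas phase was 8.6 kcal/mol too low. The product side closes the energy account with a -9.5 kcal/mol reaction energy in electronic energy with zero-point energy between the separate, relaxed molecules of the two sides at M06-2X/def2-TZVP//B3LYP-D3(BJ)/def2-SVP in the gas phase.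

What remains is where along the path this saddle point sits, and for that we read the bond orders. For the two new contacts, C8-C3 has covered 49% of the way to its product bond order at the transition state, and C9-C1 has covered 42% of the way to its product bond order. As a mean, the two forming bonds have made 46% of their change in bond order on average. The framework of partner A shows C6-C5 with a bond order of 1.59 and C8-C6 with a bond order of 1.20. The whole set of changing bonds is condensed in a synchronicity of 0.92 at the transition state. On the position of the saddle point, the blind forecast that the transition state would be early does not hold: this is a central transition state.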